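Can you walk me through these two reactions, from which bonds change to what the calculation gives for each?

Let us put them down as drawn: `[H]/[N:6]=[N:8]/C.N=[C:3](N)[NH2:4]>>[H]/N=[C:3](/N)[NH:6][N:8](C)[NH2:4]` is the first reaction, and `O[CH3:12].CC(=O)[N:10]=[C:11]=N>>[H]/N=[C:11](/[NH:10]C(C)=O)[CH2:12]O` is the second reaction. Each heavy atom that takes part carries a label, and we will follow those labels from the left of the arrow to the right.

Take the first reaction. What goes in is methyldiazene and guanidine. Methyldiazene is a short molecule: a methyl group on N8, a double bond from N8 to N6, and a hydrogen on N6. Guanidine has a central carbon, C3, that carries three nitrogens: an imine nitrogen with its hydrogen, joined by a double bond, and two amino groups. The label N4 picks out which of the two amino groups moves.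

Now read across the arrow and look for C3 and N4. At the end, N4 sits on N8, and C3 holds N6 in its place. Bond by bond: N6-C3 forms, N8-N4 forms, and C3-N4 breaks. In the same step, N8-N6 drops to a single bond. At the saddle point the reacting atoms form a ring of four atoms, and you can walk around it from C3 to N4, on to N8, on to N6 and back to C3.

What is there at the end that was not there at the start is a chain of three nitrogens in a row, N6, N8 and N4, attached to C3. N8 now carries three single bonds: to the methyl group, to N6 and to N4. C3 still carries three nitrogens, with N6 standing where N4 stood. The imine nitrogen and the other amino group sit on C3 on both sides of the arrow, and every hydrogen stays on the atom that carried it at the start.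

The level is ωB97M-V/def2-TZVP on geometries from B3LYP-D3(BJ)/def2-SVP in the gas phase throughout; each barrier is counted from the separated molecules. A frequency calculation at B3LYP-D3(BJ)/def2-SVP gives the zero-point and thermal terms; the temperature is 298.15 K. From electronic energy to free energy, the first reaction's barrier in kcal/mol reads 71.6 (electronic energy), 72.7 (zero-point energy added), 71.7 (enthalpy), 85.1 (free energy, harmonic, 1 atm), 83.3 (free energy, low modes after Grimme, 1 M).

Now turn to the second reaction, where methanol meets an acetyl carbodiimide. Methanol is a carbon, C12, with a hydroxyl group and its hydrogens, and one of those hydrogens is named H12. The carbodiimide has an acetyl group on N10, then a run of two double bonds, from N10 to C11 and from C11 to a terminal nitrogen that bears a hydrogen.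

Read across the arrow again. At the end, the former H12 sits on N10, and C12 sits on C11. Bond by bond: C12-C11 forms, N10-H12 forms, and C12-H12 breaks. In the same step, N10-C11 drops to a single bond. The reacting atoms form a ring of four atoms at the saddle point, and the walk around it runs from C12 to H12, on to N10, on to C11 and back to C12.

N10 ends with three single bonds: to the acetyl carbon, to C11 and to the former H12. It carried no hydrogen at the start. C12 still holds its hydroxyl group, and C11 still holds its double bond to the terminal nitrogen, so the product is an amidine with an acetyl group on one nitrogen and a hydroxymethyl group on the central carbon.

Held against the first reaction, this drawing shares an outline: two bonds form, one breaks, and a double bond drops to a single bond. The drawings part in what moves. In the first reaction an amino group travels from carbon to nitrogen, and the new bonds are a carbon-nitrogen bond and a nitrogen-nitrogen bond. In the second reaction a hydrogen travels from carbon to nitrogen, and the new bonds are a carbon-carbon bond and a bond from nitrogen to hydrogen. The oxygens of the second reaction stand outside the changing bonds, and the first reaction has no oxygen at all.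

The second reaction's barrier in kcal/mol: electronic energy 72.0; with zero-point energy 69.7; enthalpy 69.0; free energy (harmonic, 1 atm) 81.0; free energy (low modes after Grimme, 1 M) 79.5.

From 1 atm to 1 M both free-energy barriers fall by 1.9 kcal/mol at 298.15 K (RT ln 24.46): in each reaction two molecules become one saddle point. Apart from the standard state, the last step moves the first reaction's barrier by +0.1 and the second's by +0.4 kcal/mol: the low modes' treatment after Grimme.

With the two drawings side by side again, in the second reaction a hydrogen is among the atoms whose bonds form or break, in the first reaction none is; both start from two molecules and end as one; the two are paired because their electronic barriers lie within 5.0 kcal/mol, their heavy atoms within three, they share no molecule and are not of one class. In electronic energy the two barriers lie within 1.0 kcal/mol of each other; in free energy (low modes after Grimme, 1 M) the first reaction's is the higher by 3.8 kcal/mol. Zero-point energy gives +3.4, the step to enthalpy -0.3, the step to free energy +1.4 and the last step -0.3 kcal/mol to the first reaction's barrier less the second's: in sum +4.2 kcal/mol, from -0.4 kcal/mol in electronic energy to +3.8 kcal/mol in free energy (low modes after Grimme, 1 M); a plus raises the first reaction's barrier against the second's. The largest of the four parts is that of zero-point energy; among pairs of this kind (a hydrogen at the changing bonds in one reaction alone; both from two molecules to one) chosen as this one is, computed alike, in which one step leads at all, it is that step in 57 of every 100. Adding zero-point energy moves the second reaction's barrier by -2.3 and the first reaction's by +1.1 kcal/mol: the second reaction's step is the lower.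

In the drawing of the second reaction, C12-H12 breaks on the carbon of methanol that also carries the hydroxyl group. As drawn, the first reaction starts with nine bonds to hydrogen, the second with eight. Above 2,500 cm-1 the first reaction has nine modes in the two separate molecules and nine at the saddle point, the second eight and seven; in both the first count equals the number of bonds to hydrogen atoms; in the second reaction one bond to hydrogen breaks, C12-H12, and one such mode is missing at the saddle point; in the first reaction none breaks and none is missing. Of the two zero-point steps the modes above 2,500 cm-1 give -0.3 in the first reaction and -4.7 kcal/mol in the second, the lower in the second reaction; all other modes together give +1.4 in the first and +2.4 kcal/mol in the second. In this pair, as in 67 of 100 of its kind, the lower zero-point step is that of the reaction with a hydrogen among the atoms whose bonds form or break; here every pair of the kind is counted, whichever step leads, and only the two zero-point steps are compared. In the second reaction one stretch of a bond to hydrogen, a mode above 2,500 cm-1, is there in the two separate molecules and not at the saddle point: that of the bond that breaks; its zero-point energy comes off the barrier; all other modes together close again 1.0 kcal/mol of the gap of 4.4 kcal/mol that the modes above 2,500 cm-1 put between the two zero-point steps.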